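`COC/[CH:4]=[CH:9]\[CH2:7][SiH3:8]`

Si8-C4 forms and Si8-C7 breaks. C7-C9 rises to a double bond and C9-C4 drops to a single bond. Written out with the labels, the whole change is `COC/[CH:4]=[CH:9]\[CH2:7][SiH3:8]>>COC[C@H:4]([CH:9]=[CH2:7])[SiH3:8]`.

Note to self on the reactant, `COC/C=C\C[SiH3]`: read it along the chain. Labelled, it is `COC/[CH:4]=[CH:9]\[CH2:7][SiH3:8]`. Si8 carries three hydrogens and is bonded to one carbon, C7. C7 is a methylene, so its substituents are the two hydrogens, the silyl group and C9. C9 has one hydrogen and is the inner carbon of the alkene. C4 is the outer alkene carbon, with one hydrogen and a methoxymethyl group. The double bond is drawn cis: the methoxymethyl group on C4 and the silyl-bearing C7 on C9 stand on the same side of it. The carbons and the oxygen of the methoxymethyl group carry no labels, and their bonds stay as drawn.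

The product is `C=C[C@H]([SiH3])COC`, labelled `COC[C@H:4]([CH:9]=[CH2:7])[SiH3:8]`. It is an isomer of the reactant, one molecule going to one molecule. The silyl group has moved from one end of the three-carbon unit to the other, and it still has its three hydrogens. C4 now holds four different groups: one hydrogen, the silyl group, the methoxymethyl group and a vinyl group. That makes C4 a stereocentre, drawn with one definite configuration. The vinyl group is made of C9, with its one hydrogen, and C7, which ends as the terminal methylene. The methoxymethyl group stays on C4 throughout, now next to silicon on the same carbon.

33 reactions that we have computed ourselves make up a card of this reaction's class: each, as drawn, a 1,3-silyl shift of an allylsilane, each with a path that joins its two ends; all of them start from an (E)- or (Z)-3-substituted allylsilane with three hydrogens on silicon, an (E)-3-substituted allyldimethylsilane, or an (E)-crotylsilane with two hydrogens and an aryl or tert-butyl group on silicon; the card was counted without this reaction, of which the same holds. At ωB97M-V/def2-TZVP//B3LYP-D3(BJ)/def2-SVP in the gas phase, all energies are electronic; a barrier counts from the minimum at the reactant end of the path. The card's median barrier, 47.1 kcal/mol, serves as the estimate for this reaction; eight of ten of the card's barriers lie between 45.4 kcal/mol and 49.9 kcal/mol. As an estimate for a member left out, the median of the others has a mean absolute error of 1.8 kcal/mol; for 76% of the members it lies within two kcal/mol. For this reaction the calculation gives a barrier of 48.7 kcal/mol. Against the card's middle eight tenths this barrier lies inside the span. The estimate is 1.6 kcal/mol too low; this miss is about as large as the card's mean error, 1.8 kcal/mol. At the saddle point, for Si8-C4 eight of ten of the card's reactions have 2.29 Å to 2.40 Å; their median, the estimate, is 2.36 Å, and the calculation gives 2.33 Å, 0.03 Å from it; for Si8-C7 eight of ten of the card's reactions have 2.33 Å to 2.49 Å; their median, the estimate, is 2.37 Å, and the calculation gives 2.33 Å, 0.04 Å from it. Judged by how far the bond changes have come, the transition state is central.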